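Let us look at what is drawn before we touch any energy. On the board we have `C[N-:7][N+:6]#[C:5]c1ccc(F)cc1.COC[C:9]#[CH:1]>>COC[c:9]1[n:7](C)[n:6][c:5](-c2ccc(F)cc2)[cH:1]1`, and next to it the second member, `C[N-:7][N+:6]#[C:5]c1ccc(F)cc1.C1CC1[C:9]#[CH:1]>>C[n:7]1[n:6][c:5](-c2ccc(F)cc2)[cH:1][c:9]1C1CC1`. Both start from the same molecule, `C[N-:7][N+:6]#[C:5]c1ccc(F)cc1`, with a methyl group on N7 and a fluorophenyl group on C5. Its partners are terminal alkynes, `[CH:1]#[C:9]COC` and `[CH:1]#[C:9]C1CC1`. Two bonds form, C5-C1 and N7-C9, and the reacting atoms make up a ring of five atoms. C1 carries only its hydrogen. C9 carries the group that we change: methoxymethyl in one member, cyclopropyl in the other. That places the change directly on an atom that gains a bond.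

What should that do? The forecaster pictured a deficit of electron density building at C9 in the transition state. It reasoned that a cyclopropyl group would be a strong donor through its bent ring bonds and would stabilise such a deficit. It also thought that this group would raise the occupied pi orbitals of the alkyne and improve the match with the other molecule. The forecaster judged that a methoxymethyl group would donate little and would be mildly withdrawing through its carbon-oxygen bond. The forecaster concluded that the cyclopropyl member would have the lower barrier, and it guessed a definite gap between the two.

What follows is electronic energy at ωB97M-V/def2-TZVP on geometries from B3LYP-D3(BJ)/def2-SVP in the gas phase, with each barrier counted from the separated molecules, wherever nothing else is named. The blind forecast that the cyclopropyl member would have the lower barrier does not hold: the barrier in electronic energy above the separated molecules at ωB97M-V/def2-TZVP//B3LYP-D3(BJ)/def2-SVP in the gas phase for the methoxymethyl member, 5.3 kcal/mol, is lower than that for the cyclopropyl member, 9.2 kcal/mol. On the size of the gap, the blind forecast of 1.5 kcal/mol for the gap by which the cyclopropyl member would lie below the other, both barriers taken in electronic energy above the separated molecules at ωB97M-V/def2-TZVP//B3LYP-D3(BJ)/def2-SVP in the gas phase, came out 5.4 kcal/mol too large. In the calculation, the barrier in electronic energy above the separated molecules at ωB97M-V/def2-TZVP//B3LYP-D3(BJ)/def2-SVP in the gas phase of the cyclopropyl member lies 3.9 kcal/mol above that of the methoxymethyl member. On the board next to that, the barrier in electronic energy above the separated molecules at B3LYP-D3(BJ)/def2-SVP in the gas phase for the methoxymethyl member, 1.8 kcal/mol, is lower than that for the cyclopropyl member, 5.1 kcal/mol.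

Now we look at the two transition states, one bond at a time. The group we changed stands on C9. The bond to ask about then is N7-C9. In the optimised structures, N7-C9 at the transition state of the cyclopropyl member, 2.54 Å, is longer than that bond at the transition state of the methoxymethyl member, 2.48 Å. The other new bond is C5-C1, at the end of the alkyne that carries the hydrogen. The methoxymethyl structure has lengths of 2.33 Å for C5-C1 and 2.48 Å for N7-C9 at the transition state of the methoxymethyl member, and the cyclopropyl structure has lengths of 2.32 Å for C5-C1 and 2.54 Å for N7-C9 at the transition state of the cyclopropyl member.

We need another definition on the board. By bond order is meant the Wiberg bond order in the IAO basis, at B3LYP-D3(BJ)/def2-SVP. On that scale, the two members are about the same in the C5-C1 distance, the mean share of their change in bond order that the two forming bonds have made and the synchronicity, all at the transition state. The transition state is early in both members.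

The step ends in the five-membered rings drawn as `COC[c:9]1[cH:1][c:5](-c2ccc(F)cc2)[n:6][n:7]1C` and `C[n:7]1[n:6][c:5](-c2ccc(F)cc2)[cH:1][c:9]1C1CC1`, each with the changed group on C9 next to N7 and its methyl group. For that end of the path, the reaction energy in electronic energy between the separate, relaxed molecules of the two sides at ωB97M-V/def2-TZVP//B3LYP-D3(BJ)/def2-SVP in the gas phase for the cyclopropyl member, -114.7 kcal/mol, is higher than that for the methoxymethyl member, -116.9 kcal/mol.

And the N7-C9 distance at the transition state, does it go along with the barrier here?

In this pair the lower barrier in electronic energy above the separated molecules at ωB97M-V/def2-TZVP//B3LYP-D3(BJ)/def2-SVP in the gas phase goes with the shorter N7-C9 distance at the transition state.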